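As drawn in `C/[CH:6]=[CH:1]\N.C#[C:9][NH2:3]>>C#[C:9][CH:6](C)[CH:1](N)[NH2:3]`, C1 carries an amino group and C6 a methyl group, cis to each other across the double bond between them, while C9 carries the amino nitrogen N3 at one end of a carbon-carbon triple bond. What changes in this step is this: a carbon-carbon bond forms, a carbon-nitrogen bond forms, a carbon-nitrogen bond breaks and a carbon-carbon double bond becomes a single bond; the class of this step holds steps that start from two molecules, taken from a public data set and computed anew, that share one pattern of such changes with it. Membership goes by the changing bonds and by which of them share an atom, not by what else the molecules bear; the largest member has 10 non-hydrogen atoms. The alkene `C/[CH:6]=[CH:1]\N` is a three-carbon open chain with one hydrogen on each of C1 and C6. The alkyne `C#[C:9][NH2:3]` is a two-carbon chain with one hydrogen on its terminal carbon, none on C9 and two on N3. Both reactants are neutral and open-chain as drawn. C6-C9 forms, joining the two carbon skeletons. C1-N3 forms as well, and the nitrogen that entered on C9 ends on C1. N3-C9 breaks. C1-C6 drops to a single bond. At the saddle point the reacting atoms C1, C6, C9 and N3 form a ring of four atoms. In the product `C#[C:9][CH:6](C)[CH:1](N)[NH2:3]`, C1 holds two amino groups and one hydrogen beside its bond to C6, and C6 holds the methyl group, one hydrogen and the alkyne carbon C9. Counted from the separated molecules: electronic energies, gas phase, geometries from B3LYP-D3(BJ)/def2-SVP throughout. At M06-2X/def2-TZVP this step's barrier is 41.4 kcal/mol, at ωB97M-V/def2-TZVP 37.8 kcal/mol: a move by -3.6 kcal/mol. Over 217 steps of the class, computed alike, that change has a median of -0.9 kcal/mol; its middle eight tenths run from -2.0 kcal/mol to +0.2 kcal/mol: this step lies under the lower end of that span. A median move of -0.9 kcal/mol against an allowance of 1.1 kcal/mol: on a next step of this class computed alike the median settles little; the barrier at M06-2X/def2-TZVP with the median added came within that allowance of the barrier at ωB97M-V/def2-TZVP in eight of ten or more of these steps. Taken as it is, this step's barrier at M06-2X/def2-TZVP misses the one at ωB97M-V/def2-TZVP by 3.6 kcal/mol; the class's median added gives a sum of 40.5 kcal/mol, 2.7 kcal/mol away: outside the allowance. This step is one of the 217 steps counted.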